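What is the barrier of this step, and how does its value depend on the kind of energy quoted?

In `C=C[N:2]=[N+:7]=[N-:4].CC(=O)OCC[C:3]#[CH:6]>>C=C[n:2]1[n:7][n:4][c:3](CCOC(C)=O)[cH:6]1`, N2 carries a vinyl group and stands at one end of the azide chain, which runs through N7 to the terminal N4. C6 is the alkyne carbon that bears hydrogen, and C3 bears a two-carbon chain ending in the ester group. The step drawn here, read from left to right, is a 1,3-dipolar cycloaddition of an azide to an alkyne. Two bonds form, N2-C6 and N4-C3. The product contains a five-membered ring of three nitrogens and two carbons, with the vinyl group still on N2 and the chain still on C3.

The forecaster judged that the chain would neither activate nor deactivate the triple bond. The forecaster expected a slow step, since both partners would be poorly polarized and the linear azide and alkyne would have to distort. The forecaster expected a large release of energy, since two pi bonds would give way to two new single bonds and a new ring would form. The forecaster thought that the lost conjugation between vinyl group and azide would cost little.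

A barrier needs a convention before it can be quoted. The level is ωB97M-V/def2-TZVP//B3LYP-D3(BJ)/def2-SVP in the gas phase, the energies are given in electronic energy and a barrier is counted from the separated molecules, unless something else is named. On that footing the saddle point stands at a 20.6 kcal/mol barrier above the separated molecules, in electronic energy at ωB97M-V/def2-TZVP//B3LYP-D3(BJ)/def2-SVP in the gas phase. The blind forecast of 24.0 kcal/mol for the barrier in electronic energy above the separated molecules at ωB97M-V/def2-TZVP//B3LYP-D3(BJ)/def2-SVP in the gas phase lies 3.4 kcal/mol over the calculated value.

The ladder of energies starts there and takes one term at a time. Its next rung is a 21.3 kcal/mol barrier above the separated molecules, in electronic energy with zero-point energy at ωB97M-V/def2-TZVP//B3LYP-D3(BJ)/def2-SVP in the gas phase. Then comes a 20.9 kcal/mol barrier above the separated molecules, in enthalpy at ωB97M-V/def2-TZVP//B3LYP-D3(BJ)/def2-SVP in the gas phase. The following rung is a 33.0 kcal/mol barrier above the separated molecules, in free energy (harmonic, 1 atm) at ωB97M-V/def2-TZVP//B3LYP-D3(BJ)/def2-SVP in the gas phase. The treatment of the low modes is the next thing to vary. That change brings a 34.4 kcal/mol barrier above the separated molecules, in free energy (low modes after Grimme, 1 atm) at ωB97M-V/def2-TZVP//B3LYP-D3(BJ)/def2-SVP in the gas phase.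

For dissolved molecules, the standard state is the reference concentration at which a free energy is counted, and it replaces the reference pressure of a gas. Both free-energy treatments can be restated for that reference. The first of them gives a 31.1 kcal/mol barrier above the separated molecules, in free energy (harmonic, 1 M) at ωB97M-V/def2-TZVP//B3LYP-D3(BJ)/def2-SVP in the gas phase. The second gives a 32.5 kcal/mol barrier above the separated molecules, in free energy (low modes after Grimme, 1 M) at ωB97M-V/def2-TZVP//B3LYP-D3(BJ)/def2-SVP in the gas phase.

What remains is where the step leads. The two sides show a reaction energy that comes to -72.9 kcal/mol between the separate, relaxed molecules of the two sides, in electronic energy at ωB97M-V/def2-TZVP//B3LYP-D3(BJ)/def2-SVP in the gas phase. The blind forecast of -62.0 kcal/mol for the reaction energy in electronic energy between the separate, relaxed molecules of the two sides at ωB97M-V/def2-TZVP//B3LYP-D3(BJ)/def2-SVP in the gas phase lies 10.9 kcal/mol over the calculated value. The step ends with a reaction energy that comes to -66.9 kcal/mol between the minima at the two ends of the path, in electronic energy at ωB97M-V/def2-TZVP//B3LYP-D3(BJ)/def2-SVP in the gas phase. The same ends carry a reaction energy that comes to -64.0 kcal/mol between the minima at the two ends of the path, in electronic energy at B3LYP-D3(BJ)/def2-SVP in the gas phase.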